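The forecaster in this case had the structures, the bonds that change, the level of theory, the medium and the questions to be answered. It had no number from the calculation: no energy, no distance at the saddle point and no bond order. What it could see was the reaction as drawn: `CCCc1ccc[c:1]([N+:7]#[C-:2])c1>>CCCc1ccc[c:1]([C:2]#[N:7])c1`. The step drawn here, read from left to right, is a rearrangement of an isocyanide to a nitrile.

Read from the drawing, the left side has the ring carbon C1 bonded to N7, and N7 bonded in turn to the terminal carbon C2, with a formal plus charge on N7 and a formal minus charge on C2. The right side has C1 bonded to C2, with a triple bond from C2 to N7 and N7 at the end of the chain. A propyl group stands meta to C1 on both sides. C1-C2 forms and C1-N7 breaks.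

From these structures the forecaster reasoned that both bond changes would happen in one motion. The forecaster pictured a triangular arrangement with C1 above the middle of the triple bond and partly bound to both of its ends. The forecaster argued that such a bridged arrangement would cost energy and give up stabilisation of the isocyanide. The forecaster expected the aryl ring to offer some help compared with a simple alkyl migrating group, because the migrating carbon could spread charge through the pi system. The forecaster assumed that the propyl group would hardly alter this. From these points the forecaster inferred a value for the barrier. For the geometry the forecaster expected two long partial bonds of similar length. The forecaster concluded that nearly balanced distances and a migrating group midway between its anchors would make the transition state central.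

The saddle point of this step has a single imaginary frequency of 396i cm-1. The path has a single stage. The bond that breaks is the place to begin. Along the calculated path this bond runs from a C1-N7 distance of 1.38 Å at the reactant end of the path to a C1-N7 distance of 1.79 Å at the transition state. For the breaking bond, the forecast of 1.80 Å for C1-N7 is 0.01 Å longer than the calculated value and counts as a hit. The bond that forms is the next question. The optimised structure of the saddle point has a C1-C2 distance of 1.64 Å. The forecast of 1.85 Å for C1-C2 is 0.21 Å longer than the calculated value. The path closes with a C1-C2 distance of 1.44 Å at the product end of the path. The imaginary mode divides its motion between these two bonds: of the stretching of the two forming and breaking bonds in the imaginary mode, C1-N7 makes up 81%, and of the stretching of the two forming and breaking bonds in the imaginary mode, C1-C2 makes up 19%.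

Distances alone leave open how far the bonding itself has changed at the saddle point. The charges are IAO charges and the bond orders are of Wiberg's kind, in the IAO basis, at B3LYP-D3(BJ)/def2-SVP. On that measure the optimised structure has a bond order of 0.69 for C1-C2 at the transition state and a bond order of 0.44 for C1-N7. C1-C2 stands at 62% of its change in bond order, and C1-N7 stands at 60% of its change in bond order. On average the two forming and breaking bonds stand at 61% of their change in bond order, and the calculation assigns a synchronicity of 0.98 at the transition state. As to where the saddle point stands on the path, the blind forecast that the transition state would be central does not hold: the transition state is late.

The remaining questions concern energy. Barriers are counted from the reactant at its lowest located minimum; unless something else is named they are given in free energy (low modes after Grimme, 1 atm), in the gas phase, at ωB97M-V/def2-TZVP//B3LYP-D3(BJ)/def2-SVP. The overall step carries a -19.4 kcal/mol reaction energy in free energy (low modes after Grimme, 1 atm) between the separate, relaxed molecules of the two sides at ωB97M-V/def2-TZVP//B3LYP-D3(BJ)/def2-SVP in the gas phase.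

Four shifts of the barrier come next. Going from the gas phase to a conductor-like polarizable continuum model of toluene at B3LYP-D3(BJ)/def2-SVP, in electronic energy, moves the barrier, counted from the reactant at its lowest located minimum, by 0.1 kcal/mol, which counts as about the same. Going from the gas phase to the SMD (solvation model based on density) continuum model of toluene at B3LYP-D3(BJ)/def2-SVP, in electronic energy, moves the barrier, counted from the reactant at its lowest located minimum, by 0.4 kcal/mol, which counts as about the same. Going from the gas phase to a conductor-like polarizable continuum model of acetonitrile at B3LYP-D3(BJ)/def2-SVP, in electronic energy, moves the barrier, counted from the reactant at its lowest located minimum, by 0.1 kcal/mol, which counts as about the same. Going from the gas phase to the SMD (solvation model based on density) continuum model of acetonitrile at B3LYP-D3(BJ)/def2-SVP, in electronic energy, moves the barrier, counted from the reactant at its lowest located minimum, by 0.7 kcal/mol, which counts as about the same.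

The barrier itself remains, across the levels of theory applied to one set of structures. Keeping the structures of the saddle point and of the minima on both sides as B3LYP-D3(BJ)/def2-SVP gave them, the barrier in free energy (low modes after Grimme, 1 atm) above the reactant at its lowest located minimum in the gas phase is 40.6 kcal/mol at B3LYP-D3(BJ)/def2-SVP, 36.6 kcal/mol at M06-2X/def2-TZVP, 36.8 kcal/mol at ωB97X-D/6-311+G(d,p), 40.6 kcal/mol at ωB97X-D/def2-SVP and 35.6 kcal/mol at ωB97M-V/def2-TZVP. The blind forecast of 37.0 kcal/mol for the barrier in free energy (low modes after Grimme, 1 atm) above the reactant at its lowest located minimum at ωB97M-V/def2-TZVP//B3LYP-D3(BJ)/def2-SVP in the gas phase lies 1.4 kcal/mol over the calculated value and counts as a hit.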